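`C/[C:2](N)=[N:3]\[C:8](N)=[C:1](/C)N`

The bonds to be made and broken lie among C2, N3, C8 and C1 in `C/[C:2](N)=[N:3]\[C:8](N)=[C:1](/C)N>>C[C:2]1(N)[N:3]=[C:8](N)[C:1]1(C)N`. A class here gathers steps in which the same bonds change; in this step a carbon-carbon bond forms, a carbon-nitrogen single bond becomes a double bond, a carbon-carbon double bond becomes a single bond and a carbon-nitrogen double bond becomes a single bond; its fellow members are steps that start from one molecule, from a public data set, recomputed here. For the class it counts which bonds change and which of them share an atom, nothing else in the molecule; no member has more than 10 non-hydrogen atoms. The reactant is an open-chain molecule of nine non-hydrogen atoms, five carbons and four nitrogens, and the product is an isomer of it. Its reacting part is a chain of four atoms: C2 carries a double bond to N3, N3 a single bond to C8, and C8 a double bond to C1. The chain ends, C2 and C1, each bear a methyl group and an amino group, and they stand unbonded to each other in the reactant. The inner carbon C8 bears an amino group, and N3 bears no substituent and no hydrogen. Every atom is neutral as drawn. Between the chain ends, C2-C1 forms. C8-C1 drops to a single bond, C2-N3 drops to a single bond, and C8-N3 rises to a double bond. What is new in the product is a four-membered ring of C2, N3, C8 and C1, with its one double bond between N3 and C8. C2 and C1 are now adjacent ring carbons, each bearing four non-hydrogen neighbours: its methyl group, its amino group and two ring atoms. Geometries from B3LYP-D3(BJ)/def2-SVP; on them electronic energies in the gas phase, barriers from the minimum at the reactant end of the path. -1.5 kcal/mol: by so much this step's barrier moves from M06-2X/def2-TZVP, 32.4 kcal/mol, to ωB97M-V/def2-TZVP, 30.9 kcal/mol. In its class, 289 steps computed alike, the same change comes to -2.1 kcal/mol in the median and to between -2.8 kcal/mol and -1.5 kcal/mol in eight of ten: this step lies at the upper edge of that span. What carries over to a next step computed alike is the barrier at M06-2X/def2-TZVP plus the class's median, with an allowance of 0.7 kcal/mol, as an estimate of the barrier at ωB97M-V/def2-TZVP: in the class itself that held for eight of ten or more of the steps. Taken as it is, this step's barrier at M06-2X/def2-TZVP misses the one at ωB97M-V/def2-TZVP by 1.5 kcal/mol; the class's median added gives a sum of 30.3 kcal/mol, 0.6 kcal/mol away: within the allowance. This step belongs to the 289 steps counted.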